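`CC(C)C[C:7]#[C:4][CH2:2][O:5][CH:8]=[CH2:3]`

An isobutyl group sits on C7, one carbon of the alkyne; the other alkyne carbon, C4, bears the methylene carbon C2, and C2 is joined to O5, the oxygen of a vinyl ether whose alkene consists of C8 and the terminal methylene carbon C3. The reaction as drawn is `CC(C)C[C:7]#[C:4][CH2:2][O:5][CH:8]=[CH2:3]>>CC(C)C[C:7]([CH2:3][CH:8]=[O:5])=[C:4]=[CH2:2]`. The step drawn here, read from left to right, is a propargyl Claisen-type [3,3]-sigmatropic rearrangement to an allene. The reactant is an open-chain propargyl vinyl ether, with its alkyne and its alkene linked through C2 and O5. The product is a terminal allene: C2 is its methylene end, C4 its middle carbon and C7 its other end, and C7 also carries a two-carbon chain made of C3 and C8. That chain ends in an aldehyde, with C8 as the carbonyl carbon and O5 as the carbonyl oxygen. New on the product side is C3-C7, a carbon-carbon bond. Gone is O5-C2, the bond between the ether oxygen and the methylene carbon. C8-O5 rises to a double bond and C3-C8 drops to a single bond. C2-C4 rises to a double bond and C4-C7 drops from a triple to a double bond. Of the reacting carbons, C2 and C3 each carry two hydrogens, C8 carries one and C4 carries none. The energies are electronic, in the gas phase; by reaction energy is meant the difference between the reactant and the product, each at its lowest located minimum; one set of geometries, optimised at B3LYP-D3(BJ)/def2-SVP, serves both levels. For this step the calculation gives a reaction energy of -16.0 kcal/mol at M06-2X/def2-TZVP and of -19.3 kcal/mol at ωB97M-V/def2-TZVP; the shift is -3.3 kcal/mol. Within the class, over 197 counted steps, the median shift is -3.1 kcal/mol and eight of ten fall between -3.8 kcal/mol and -2.7 kcal/mol; among those counted, this step lies inside that span. For a further step in this class, the reaction energy at ωB97M-V/def2-TZVP is estimated as the one at M06-2X/def2-TZVP less 3.1 kcal/mol, with a margin of 0.7 kcal/mol (how far that span reaches from its median); the margin tells how well the one level can stand in for the other in this class, not how accurate either is. This step by the rule: -16.0 kcal/mol less 3.1 kcal/mol comes to -19.1 kcal/mol; the value computed at ωB97M-V/def2-TZVP is -19.3 kcal/mol, 0.2 kcal/mol away, inside the margin.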